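Look at the bonds to be made and broken in `[H]/N=C\[N:8]([CH3:3])[CH2:4]O[C:5](C)=[CH2:2]>>[H]/N=C\[N:8]=[CH2:3].C[C:5]1([CH3:2])O[CH2:4]1`: C2-H3 and C5-C4 form, H3-C3 and C4-N8 break. C3 is the methyl group on N8, C4 is the methylene that links N8 to the oxygen, and C5 is the alkene carbon on that oxygen, carrying a methyl group and C2 as the methylene end of the double bond. H3 passes from C3 to C2, and C4 passes from N8 to C5. C3-N8 rises to a double bond and C5-C2 drops to a single bond. The oxygen stays on both C4 and C5, so a ring of three atoms closes, and the other product is an open chain with two carbon-nitrogen double bonds.

At the saddle point of this step the reacting atoms form a ring of six atoms: H3, C2, C5, C4, N8 and C3. That saddle point and the minima on both sides were optimised at B3LYP-D3(BJ)/def2-SVP, and every other level here is a single point on those structures. How high is the barrier, and how far does the number differ from level to level? What does the dispersion term do to it? And what becomes of the reaction energy?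

The level is B3LYP-D3(BJ)/def2-SVP in the gas phase and the energies are given in electronic energy, unless something else is named; a barrier is counted from the minimum at the reactant end of the path.

Start with the dispersion term: at B3LYP-D3(BJ)/def2-SVP, in electronic energy, the D3(BJ) dispersion term lowers the barrier, counted from the minimum at the reactant end of the path, by 1.9 kcal/mol. Now method and basis set change in one move: going from B3LYP-D3(BJ)/def2-SVP to M06-2X/def2-TZVP//B3LYP-D3(BJ)/def2-SVP, in electronic energy in the gas phase, raises the barrier, counted from the minimum at the reactant end of the path, by 4.8 kcal/mol. The remaining level has a shift of its own: going from B3LYP-D3(BJ)/def2-SVP to ωB97M-V/def2-TZVP//B3LYP-D3(BJ)/def2-SVP, in electronic energy in the gas phase, raises the barrier, counted from the minimum at the reactant end of the path, by 5.6 kcal/mol.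

Now the barriers themselves, in the same order. The starting value for all of this is a 92.0 kcal/mol barrier in electronic energy above the minimum at the reactant end of the path at B3LYP-D3(BJ)/def2-SVP in the gas phase. The single point that leaves the dispersion term out shows a 93.9 kcal/mol barrier in electronic energy above the minimum at the reactant end of the path at B3LYP/def2-SVP//B3LYP-D3(BJ)/def2-SVP in the gas phase. Next in line comes a 96.8 kcal/mol barrier in electronic energy above the minimum at the reactant end of the path at M06-2X/def2-TZVP//B3LYP-D3(BJ)/def2-SVP in the gas phase. The last single point in this order gives a 97.6 kcal/mol barrier in electronic energy above the minimum at the reactant end of the path at ωB97M-V/def2-TZVP//B3LYP-D3(BJ)/def2-SVP in the gas phase.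

Turn then to the far end of the path, where the open chain and the ring of three atoms stand. The step has a reaction energy in electronic energy between the minima at the two ends of the path at B3LYP-D3(BJ)/def2-SVP in the gas phase that comes to 31.0 kcal/mol. Leaving out the dispersion term, the same structures give a reaction energy in electronic energy between the minima at the two ends of the path at B3LYP/def2-SVP//B3LYP-D3(BJ)/def2-SVP in the gas phase that comes to 29.1 kcal/mol. The next single point shows a reaction energy in electronic energy between the minima at the two ends of the path at M06-2X/def2-TZVP//B3LYP-D3(BJ)/def2-SVP in the gas phase that comes to 27.6 kcal/mol. The last one gives a reaction energy in electronic energy between the minima at the two ends of the path at ωB97M-V/def2-TZVP//B3LYP-D3(BJ)/def2-SVP in the gas phase that comes to 26.2 kcal/mol.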